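Which groups sit on the reacting atoms of `C[C:5]1=[CH:2][C:4](=O)[C@@:9]1(C)C(F)F>>C/[C:5]([CH:2]=[C:4]=O)=[C:9](/C)C(F)F`? C9 carries a methyl group and a difluoromethyl group, C5 carries a methyl group, C4 carries the carbonyl oxygen, and C2 carries one hydrogen.

The step drawn here, read from left to right, is an electrocyclic ring opening of a cyclobutenone to a vinylketene.

What is the molecule on the left? `C[C:5]1=[CH:2][C:4](=O)[C@@:9]1(C)C(F)F` is a four-membered carbocycle closed by C5, C2, C4 and C9. Its ring double bond lies between C5 and C2, its ketone is at C4, and C9 is a quaternary stereocentre with a single configuration drawn.

What is the molecule on the right? `C/[C:5]([CH:2]=[C:4]=O)=[C:9](/C)C(F)F` is an open chain with no ring and no stereocentre. A ketene unit ends it at C4, and a carbon-carbon double bond joins C5 to C9, with the two methyl groups drawn trans across it.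

Which bonds differ between the two sides? The C4-C9 bond breaks, and it is the one link between atoms that is lost. No new link appears between atoms that were apart on the left. Among the atoms that stay joined, C4-C2 rises to a double bond, C5-C9 rises to a double bond, and C2-C5 drops to a single bond.

The class is one in which one molecule becomes another; each reaction energy is the difference between the reactant and the product, each at its lowest located minimum: what the product side has, less what the reactant side has; a single level serves throughout, B3LYP-D3(BJ)/def2-SVP in the gas phase, for geometries and harmonic frequencies too.

This step has an electronic reaction energy of 3.1 kcal/mol; with zero-point energy it stands at 2.3 kcal/mol: a correction of -0.8 kcal/mol.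

Zero-point energy is what vibrations hold even at absolute zero; no molecule is gained or lost here, so the correction reflects stiffer or softer vibrations, not more or fewer of them.

For the 14,077 computed steps of whatever class in which one molecule becomes another, the largest with 26 non-hydrogen atoms, the corrections have their median at 0.0 kcal/mol; -0.9 kcal/mol to +1.8 kcal/mol holds four in five; for any such step of a class not counted here the electronic reaction energy stands as the estimate; margin 1.8 kcal/mol.

Among 919 counted steps of this class the median correction is -1.0 kcal/mol; -1.3 kcal/mol to -0.6 kcal/mol holds four in five; this step's own correction lies inside that range.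

To estimate the reaction energy with zero-point energy of a further step of this class, take 1.0 kcal/mol off its electronic reaction energy and allow 0.4 kcal/mol (how far that range reaches from its median); a margin here is on the correction alone, not on the reaction energy's own accuracy.

Worked on this step, the rule by the count of molecules keeps 3.1 kcal/mol; computed: 2.3 kcal/mol; 0.8 kcal/mol apart, inside the count's margin of 1.8 kcal/mol.

With the class known, 3.1 kcal/mol less 1.0 kcal/mol comes to 2.1 kcal/mol, which leaves 0.2 kcal/mol to the computed 2.3 kcal/mol, inside the class's margin of 0.4 kcal/mol; of the two the class's rule lands nearer.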